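Question: which bonds change between the labelled atoms in `COc1ccc(-c2cc[c:3]([N:2]=[N+:4]=[N-:5])[n:1]c2)cc1>>COc1ccc(-c2cc[c:3]3[n:2][n:4][n:5][n:1]3c2)cc1`, what is the computed barrier of this step, and what does it say for a further step of the same class?

The step drawn here, read from left to right, is an azide-tetrazole ring closure.

One bond has to be made, N1-N5, and none has to be broken. The reactant is an azide on a pyridine ring. That ring holds five carbons and the nitrogen N1, and C3 is the ring carbon bonded to N1. C3 bears the azide group through N2, and the chain is N2, N4, N5, with N5 at its end. As drawn, N4 carries a formal positive charge and N5 a formal negative charge, and double bonds link N2 to N4 and N4 to N5. N1 has two ring neighbours, C3 and a ring carbon bearing hydrogen, and no substituent. Next to that carbon stands the ring carbon with the para-methoxyphenyl group, which is para to C3. The product is a bicycle: a tetrazole ring fused to the six-membered ring, the two rings sharing C3 and N1. The new five-membered ring consists of C3, N2, N4, N5 and N1, four nitrogens and one carbon. N1 has three neighbours in the product, N5 being the new one, and the product is drawn with no formal charges. C3-N2, a single bond in the azide, gains double-bond character in the drawn ring.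

Every structure stays as optimised in the gas phase; a solvent model changes the energy alone; each barrier stands above the reactant at its lowest located minimum; one level serves throughout, B3LYP-D3(BJ)/def2-SVP, and the energies are electronic. For this step the calculation gives a barrier of 20.5 kcal/mol in the gas phase and of 19.1 kcal/mol in a conductor-like polarizable continuum model of acetonitrile; the shift with the change of medium is -1.4 kcal/mol. Taking the 414 counted steps of the class together, a median shift of -1.2 kcal/mol is found, and a span of -1.8 kcal/mol to -0.5 kcal/mol for eight of ten; this step, itself counted, lies within that span. Turning to a further step of this class, the barrier in the gas phase less 1.2 kcal/mol serves as the estimate of the one in the conductor-like model of acetonitrile; that estimate has a margin of 0.7 kcal/mol, the span's greatest distance from the median; the margin is on the shift alone, not on how true the continuum model is; at 0.7 kcal/mol the margin is over half of the median's 1.2 kcal/mol: the rule says which way the barrier shifts rather than how far. Taking this step as the case, 20.5 kcal/mol less 1.2 kcal/mol is 19.3 kcal/mol, and the calculation in the conductor-like model of acetonitrile has 19.1 kcal/mol, a distance of 0.2 kcal/mol, inside the margin; without the 1.2 kcal/mol of the rule the gap is 1.4 kcal/mol.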